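Bonds to keep track of in `CC(C)(C)OC(=O)[C@@:5]1(C)[CH2:9][C:8](=O)[O:2]1>>CC(C)(C)OC(=O)[C:5](C)=[CH2:9].O=[C:8]=[O:2]`: C9-C8 breaks, C5-O2 breaks, C9-C5 rises to a double bond, and O2-C8 rises to a double bond. The step drawn here, read from left to right, is a loss of carbon dioxide from a beta-lactone ([2+2] cycloreversion to an alkene).

The reactant is one molecule, and all four of those bonds belong to its four-membered ring. Walking round that ring: C5, C9, C8, O2, and back to C5. C5 carries no hydrogen: its four neighbours are O2, C9, a methyl group and the carbonyl carbon of the tert-butyl ester group. It is also the stereocentre as drawn. C9 is a methylene with two hydrogens, bonded to C5 and C8. C8 is the ring's carbonyl carbon, with a double bond to an unlabelled oxygen and single bonds to C9 and O2. O2 is the ring oxygen, bonded to C8 and C5, so the molecule holds two ester linkages, one in the ring and one outside it. None of the bonds of the outside ester group changes, and the methyl group on C5 stays put. No hydrogen moves either: the two on C9 stay on C9.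

The step gives two molecules. `[CH2:9]=[C:5](C)C(=O)OC(C)(C)C` carries the double bond between C9 and C5, with C9 as a terminal methylene and C5 as an alkene carbon bearing the methyl and ester groups, and it has no stereocentre. `O=[C:8]=[O:2]` is the other one: C8 has double bonds to two oxygens, and O2 is one of them.

Both barriers are electronic energies in the gas phase, counted from the reactant at its lowest located minimum, on geometries from B3LYP-D3(BJ)/def2-SVP. -1.0 kcal/mol: by so much this step's barrier moves from M06-2X/def2-TZVP, 42.0 kcal/mol, to ωB97M-V/def2-TZVP, 41.0 kcal/mol. The 166 steps of its class computed alike show -0.6 kcal/mol in the median for that change, eight of ten between -1.2 kcal/mol and 0.0 kcal/mol: this step lies inside that span. What to allow for on a next step of this class computed alike: 0.6 kcal/mol around the barrier at M06-2X/def2-TZVP with the class's median added, as in eight of ten or more of these steps. On this step itself 42.0 kcal/mol with the median added gives 41.4 kcal/mol, 0.4 kcal/mol from the 41.0 kcal/mol at ωB97M-V/def2-TZVP: within that allowance.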